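Bonds to make in `CO[C:8](=[CH2:4])/[CH:5]=[CH:3]/c1ccccc1.N#C[C:9]#[CH:7]>>CO[C:8]1=[CH:5][C@H:3](c2ccccc2)[C:9](C#N)=[CH:7][CH2:4]1`: C4-C7 and C3-C9. No bond breaks outright in the drawing. C4-C8 drops to a single bond, C5-C3 drops to a single bond, C8-C5 rises to a double bond, and C7-C9 drops from triple to double. C3 carries the phenyl ring, C9 the cyano group and C8 the methoxy group. The ring that closes holds six carbons: C8, C5, C3, C9, C7 and C4.

As drawn, from left to right, this step is a Diels-Alder reaction with an alkyne as the dienophile.

Questions for these notes: how high is the saddle point, and how many different numbers can properly be called its barrier? Which kinds of energy move that number, and in which direction?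

Here the level is ωB97M-V/def2-TZVP//B3LYP-D3(BJ)/def2-SVP in the gas phase, energies are told in electronic energy and a barrier is measured from the separated molecules, save where something else is named. Computed, the saddle point stands at a 20.0 kcal/mol barrier above the separated molecules, in electronic energy at ωB97M-V/def2-TZVP//B3LYP-D3(BJ)/def2-SVP in the gas phase.

Now the ladder of energy kinds, one rung at a time. Zero-point energy is the first correction, and the calculation gives a 20.9 kcal/mol barrier above the separated molecules, in electronic energy with zero-point energy at ωB97M-V/def2-TZVP//B3LYP-D3(BJ)/def2-SVP in the gas phase. At B3LYP-D3(BJ)/def2-SVP in the gas phase, electronic energy with zero-point energy in place of electronic energy moves the barrier, counted from the separated molecules, by 0.9 kcal/mol: the two values count as about the same.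

The enthalpy of activation is the difference in enthalpy between the transition state and the separated reactants, each taken as electronic energy plus zero-point energy plus thermal energy and the pressure-volume term. For this step, that quantity appears as a 20.3 kcal/mol barrier above the separated molecules, in enthalpy at ωB97M-V/def2-TZVP//B3LYP-D3(BJ)/def2-SVP in the gas phase. At B3LYP-D3(BJ)/def2-SVP in the gas phase, enthalpy in place of electronic energy moves the barrier, counted from the separated molecules, by 0.3 kcal/mol: the two values count as about the same.

Free energy comes next, and the harmonic treatment yields a 32.1 kcal/mol barrier above the separated molecules, in free energy (harmonic, 1 atm) at ωB97M-V/def2-TZVP//B3LYP-D3(BJ)/def2-SVP in the gas phase. At B3LYP-D3(BJ)/def2-SVP in the gas phase, free energy (harmonic, 1 atm) in place of electronic energy raises the barrier, counted from the separated molecules, by 12.1 kcal/mol. The low modes are the next choice, and their treatment after Grimme yields a 32.7 kcal/mol barrier above the separated molecules, in free energy (low modes after Grimme, 1 atm) at ωB97M-V/def2-TZVP//B3LYP-D3(BJ)/def2-SVP in the gas phase.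

The standard state is the last choice on the ladder. With harmonic modes, the step shows a 30.3 kcal/mol barrier above the separated molecules, in free energy (harmonic, 1 M) at ωB97M-V/def2-TZVP//B3LYP-D3(BJ)/def2-SVP in the gas phase. With the Grimme treatment, it shows a 30.8 kcal/mol barrier above the separated molecules, in free energy (low modes after Grimme, 1 M) at ωB97M-V/def2-TZVP//B3LYP-D3(BJ)/def2-SVP in the gas phase. All these figures belong to one and the same saddle point.

Where does the step lead? The step has a reaction energy that comes to -55.0 kcal/mol between the minima at the two ends of the path, in electronic energy at B3LYP-D3(BJ)/def2-SVP in the gas phase. It also has a reaction energy that comes to -58.0 kcal/mol between the minima at the two ends of the path, in electronic energy at ωB97M-V/def2-TZVP//B3LYP-D3(BJ)/def2-SVP in the gas phase.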